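Let us put the structures on the board and begin where the forecaster began. The forecaster pictured a chain of six atoms closing on itself, with the amino hydrogen handed across to the imine nitrogen while the carbon skeleton splits. We can read the frame of that off the drawing ourselves. The reactant is `[H]/[N:6]=[CH:4]/[CH:8](N)[C:1](C)(O)[NH2:5]`. N6 is doubly bonded to C4, C4 is joined to C8, C8 to C1, C1 to N5, and N5 carries H5. In the step N6-H5 forms, N5-H5 breaks and C1-C8 breaks. The fragments are `[H]/[N:5]=[C:1](/C)O` and `N/[CH:8]=[CH:4]\[NH2:6]`. Counting N6, C4, C8, C1, N5 and H5, the reacting atoms make a ring of six.

Now the reasoning toward the numbers. The forecaster reasoned that a hydrogen passing between two nitrogens should be an easy matter, since it thought the two bonds to hydrogen would be alike in strength. The hydrogen was therefore expected to be shared almost evenly at the saddle point, and the forecaster thought it would lean slightly toward the accepting nitrogen. The forecaster judged the cleavage of the carbon-carbon single bond to be the costly part of the step. It reasoned that this cost would push the saddle point past the midpoint of the path, and it expected the climb to be set accordingly.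

We turn to the geometry. At the saddle point the calculation gives lengths of 1.68 Å for N6-H5 and 1.08 Å for N5-H5 and 2.49 Å for C1-C8 at the transition state. For the carbon-carbon bond we want the starting value beside it, and the calculation gives C1-C8 measuring 1.58 Å at the reactant end of the path. For the donor bond to hydrogen it gives N5-H5 measuring 1.02 Å. The motion at the top belongs to a single imaginary frequency of 268i cm-1.

How far has each bond gone? A word on terms: by bond order is meant the Wiberg bond order in the IAO basis, by charge the IAO charge, at B3LYP-D3(BJ)/def2-SVP. For the skeleton, C1-C8 has covered 76% of the way to its product bond order at the transition state. On the donor side, N5-H5 has covered 23% of the way to its product bond order, and on the acceptor side, N6-H5 has covered 21% of the way to its product bond order. As for the sequence, along the path C1-C8 changes before N6-H5, and along the path N5-H5 and N6-H5 change together. The calculation also says that the path runs in one stage. We can ask where the charge sits while C1-C8 opens. The calculation finds C8 with a charge of -0.05 e at the reactant end of the path and then C8 with a charge of -0.19 e at the transition state. At the accepting nitrogen it finds N6 with a charge of -0.43 e at the reactant end of the path and then N6 with a charge of -0.59 e at the transition state.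

Now we need an energy, and we fix the convention: barriers are counted from the minimum at the reactant end of the path; unless something else is named they are given in electronic energy, in the gas phase, at ωB97M-V/def2-TZVP//B3LYP-D3(BJ)/def2-SVP. For the climb the calculation gives a 33.6 kcal/mol barrier in electronic energy above the minimum at the reactant end of the path at ωB97M-V/def2-TZVP//B3LYP-D3(BJ)/def2-SVP in the gas phase. Across the path it gives a reaction energy of 2.1 kcal/mol in electronic energy between the minima at the two ends of the path at ωB97M-V/def2-TZVP//B3LYP-D3(BJ)/def2-SVP in the gas phase.

We go through the items one at a time. On the height: the blind forecast of 42.0 kcal/mol for the barrier in electronic energy above the minimum at the reactant end of the path at ωB97M-V/def2-TZVP//B3LYP-D3(BJ)/def2-SVP in the gas phase came out 8.4 kcal/mol too high. On the place of the saddle point along the path: the blind forecast that the transition state would be late does not hold: the saddle point is early. On the acceptor distance: the blind forecast of 1.28 Å for N6-H5 at the transition state came out 0.40 Å too short. On the donor distance: the forecast of 1.30 Å for N5-H5 came out 0.22 Å too long.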